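`[Rh+2:3]<-1<-2<-3<-4([O:4]C(C)=[O:5])(<-[n:1]5c(-c6[cH:6]cc(cn6)F)nccc5Sc5ccc(c(Cl)c5)Cl)<-[c-]5(C)[c]1([c]4(C)[c]2([c]53C)C)C`

Your organic partner is a pyrimidine that carries a fluoropyridine ring on the carbon between its nitrogens and a dichlorophenylthio group beside N1, and it sits on rhodium through N1. Here is the step: `[Rh+2:3]<-1<-2<-3<-4([O:4]C(C)=[O:5])(<-[n:1]5c(-c6[cH:6]cc(cn6)F)nccc5Sc5ccc(c(Cl)c5)Cl)<-[c-]5(C)[c]1([c]4(C)[c]2([c]53C)C)C>>[Rh+2:3]<-1<-2<-3<-4<-5(<-[c]6(C)[c]1([c]4(C)[c]3([c-]62C)C)C)([c:6]1cc(F)cnc1-c1[n:1]5c(ccn1)Sc1cc(Cl)c(Cl)cc1)<-[O:4]=C(C)[OH:5]`

What happens here is a metalation of an aromatic carbon by rhodium, with the proton passed to a bound carboxylate. By the drawing, Rh3-C6 and H6-O5 form, and C6-H6 breaks. The origin of energies and geometries is a neural network potential named OrbMol v2. An arrow marks a ligand atom that lends electrons to the metal, and neighbouring carbons with arrows are held side-on as one unit. What sits on the metal? At the start Rh3 carries pentamethylcyclopentadienyl and acetate, and N1 of the pyrimidine is held there too. At the start C6 touches Rh3, a contact that is not drawn. This is one step of the cycle, from a complex taken as formed.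

The forecaster had a note on the starting form, the drawing and the kind of step, and no number. It saw an electron-poor cationic rhodium with C6 already touching it, so much of the cost of turning the aryl ring had been paid, and O5 stood ready to reach H6 through a six-membered arrangement. The fluoropyridine ring, it reasoned, made H6 more acidic and pushed the saddle point towards deprotonation, though it also made C6 a weaker donor. It placed the main penalty in forming the strained five-membered metallacycle, where the two heteroaryl rings had to flatten while the arylthio group beside N1 pressed against the methyl-rich ring, and it settled on a modest climb. At the transition state it pictured Rh3-C6 almost formed and C6-H6 well stretched, with H6 shared but still nearer carbon. For the whole step it set the new rhodium-aryl and oxygen-hydrogen bonds against the lost acetate donation, the lost carbon-hydrogen bond and the ring strain, and it called the balance roughly thermoneutral, a touch uphill.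

What did the calculation find for the new metal-carbon bond? Rh3-C6 is 2.66 Å before the step, 2.24 Å at the saddle point and 2.04 Å after the step. The guess for Rh3-C6 at the saddle, 2.21 Å, turned out 0.03 Å too short. And the bond that breaks? C6-H6 is 1.09 Å before the step and 1.31 Å in the transition structure. The guess for C6-H6 at the saddle, 1.36 Å, was 0.05 Å too long. Where does the proton go? At the saddle point H6-O5 is 1.34 Å, after the step 0.98 Å. The angle C6-H6-O5 measures 165° at the transition state, and the angle O4-Rh3-C6 is 100° in the transition structure. The angle N1-Rh3-C6 runs from 76° in the transition structure to 78° after the step. At the transition state Rh3-O4 measures 2.09 Å; it is 2.04 Å before the step and 2.17 Å after the step.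

Now turn to the energies. OrbMol v2 approximates ωB97M-V/def2-TZVPD, and a small network taught at that level on similar steps corrected its electronic energies. The complex bears a single positive charge overall, and no counterion was included. Counting starts at the first minimum, in gas-phase electronic energy. You climb to a saddle point 7.6 kcal/mol above the start. The path started from a single initial conformer. The barrier starts from the form with one free carboxylate arm, not from the chelate. For the barrier the guess stood at 10.5 kcal/mol, 2.9 kcal/mol too high. And the end of the step? The second minimum sits 9.3 kcal/mol below the first, which leaves 16.9 kcal/mol for the reverse step. The guess of 1.5 kcal/mol for the end minus the start lay 10.8 kcal/mol too high. Electronic energies contain no zero-point energy, and a hydrogen moves in this step.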